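`O=C(C(F)(F)F)/[CH:7]=[CH:1]/[CH:5]=[CH:8]/CCC[CH:3]=[CH2:4]`

Notes to self, on one ring closure. C7 carries a carbonyl group, and that carbonyl carbon bears a trifluoromethyl group. C7 is double-bonded to C1, C1 is singly bonded to C5, and C5 is double-bonded to C8. C1 and C5 carry only hydrogen. C8 holds a tether of three methylene groups that ends at C3, and C3 is double-bonded to the methylene end C4.

The step as drawn: `O=C(C(F)(F)F)/[CH:7]=[CH:1]/[CH:5]=[CH:8]/CCC[CH:3]=[CH2:4]>>O=C(C(F)(F)F)[C@@H:7]1[CH2:4][C@H:3]2CCC[C@@H:8]2[CH:5]=[CH:1]1`. The step drawn here, read from left to right, is an intramolecular Diels-Alder reaction. C8-C3 and C7-C4 are the two new bonds. C5-C1 rises to a double bond, while C8-C5, C1-C7 and C3-C4 each drop to a single bond. The product has a six-membered ring made of C7, C4, C3, C8, C5 and C1, and a five-membered ring made of C3, C8 and the three methylene groups.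

The saddle point and the minima on both sides were optimised at B3LYP-D3(BJ)/def2-SVP in the gas phase. At the saddle point the ring fusion is trans, and the non-reacting carbonyl group on C7 is s-cis. How high is the barrier at this saddle point, and how far does the number differ from level to level? What does the reaction energy come to at each level? For the numbers in these notes, energies are given in electronic energy at B3LYP-D3(BJ)/def2-SVP in the gas phase, unless something else is named, and a barrier is counted from the reactant at its lowest located minimum. For this saddle point, the barrier in electronic energy above the reactant at its lowest located minimum in the gas phase, always with the saddle point and the minima on both sides as optimised at B3LYP-D3(BJ)/def2-SVP, comes to 21.7 kcal/mol at B3LYP-D3(BJ)/def2-SVP, 29.0 kcal/mol at B3LYP/6-31G(d), 21.5 kcal/mol at B3LYP-D3(BJ)/6-31G(d), 25.4 kcal/mol at B3LYP-D3(BJ)/def2-TZVP, 27.2 kcal/mol at ωB97X-D/6-311+G(d,p) and 28.4 kcal/mol at ωB97X-D/def2-TZVP.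

Now the two ends of the path. From the open chain to the bicyclic product, the calculation gives a reaction energy of -25.8 kcal/mol in electronic energy between the separate, relaxed molecules of the two sides at B3LYP-D3(BJ)/def2-SVP in the gas phase. The first of the other levels has a reaction energy of -18.7 kcal/mol in electronic energy between the separate, relaxed molecules of the two sides at B3LYP/6-31G(d)//B3LYP-D3(BJ)/def2-SVP in the gas phase. Next comes a reaction energy of -25.2 kcal/mol in electronic energy between the separate, relaxed molecules of the two sides at B3LYP-D3(BJ)/6-31G(d)//B3LYP-D3(BJ)/def2-SVP in the gas phase. The step then carries a reaction energy of -18.6 kcal/mol in electronic energy between the separate, relaxed molecules of the two sides at B3LYP-D3(BJ)/def2-TZVP//B3LYP-D3(BJ)/def2-SVP in the gas phase. The fifth entry is a reaction energy of -29.7 kcal/mol in electronic energy between the separate, relaxed molecules of the two sides at ωB97X-D/6-311+G(d,p)//B3LYP-D3(BJ)/def2-SVP in the gas phase. The closing entry is a reaction energy of -28.4 kcal/mol in electronic energy between the separate, relaxed molecules of the two sides at ωB97X-D/def2-TZVP//B3LYP-D3(BJ)/def2-SVP in the gas phase.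

Back to the barrier, for the shift at each level, in the same order. Starting from the top, set against B3LYP-D3(BJ)/def2-SVP, B3LYP/6-31G(d)//B3LYP-D3(BJ)/def2-SVP raises the barrier, counted from the reactant at its lowest located minimum, by 7.3 kcal/mol, both in electronic energy in the gas phase. Next in line, set against B3LYP-D3(BJ)/def2-SVP, B3LYP-D3(BJ)/6-31G(d)//B3LYP-D3(BJ)/def2-SVP moves the barrier, counted from the reactant at its lowest located minimum, by 0.2 kcal/mol, which counts as about the same, both in electronic energy in the gas phase. Then, set against B3LYP-D3(BJ)/def2-SVP, B3LYP-D3(BJ)/def2-TZVP//B3LYP-D3(BJ)/def2-SVP raises the barrier, counted from the reactant at its lowest located minimum, by 3.7 kcal/mol, both in electronic energy in the gas phase. Two levels remain. For the first of these, set against B3LYP-D3(BJ)/def2-SVP, ωB97X-D/6-311+G(d,p)//B3LYP-D3(BJ)/def2-SVP raises the barrier, counted from the reactant at its lowest located minimum, by 5.5 kcal/mol, both in electronic energy in the gas phase. For the second, set against B3LYP-D3(BJ)/def2-SVP, ωB97X-D/def2-TZVP//B3LYP-D3(BJ)/def2-SVP raises the barrier, counted from the reactant at its lowest located minimum, by 6.7 kcal/mol, both in electronic energy in the gas phase.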